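Notes to self on the exo cycloaddition of `[CH2:5]=[CH:2][C:8](=[CH2:9])Br` with `[CH2:4]=[CH:3]C(=O)OC`. What the forecaster could see: the two drawn reactants, the drawn product `COC(=O)[C@@H]1CC=C(Br)CC1`, the list of bonds that change, and the method and medium. What it could not see: any energy, any length, any bond order from the calculation.

Bookkeeping from the drawings, to keep the labels straight. Partner A is `[CH2:5]=[CH:2][C:8](=[CH2:9])Br`, which bears C2, C5, C8 and C9, and partner B is `[CH2:4]=[CH:3]C(=O)OC`, which bears C3 and C4. The bromine sits on C8, an inner carbon of the four-carbon chain running C5, C2, C8, C9. The ester group sits on C3, and C4 is a plain methylene end. Two bonds form, C5-C3 and C9-C4, and a six-membered carbocycle results. In the drawings C5-C2, C8-C9 and C3-C4 each drop to a single bond, while C2-C8 rises to a double bond that still carries the bromine.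

Now the forecaster's line of thought, kept to what led to its guesses. The forecaster reasoned that the ester group would pull electron density out of the alkene and ease the barrier. It thought the bromine would be a weak perturbation that should shift the barrier hardly at all. The forecaster assumed that bringing two separate molecules together would add an entropic cost on top of the electronic barrier, and that is how it arrived at its guessed free-energy barrier. On geometry, the forecaster argued that the unsymmetrical alkene should make the two new bonds unequal at the saddle point. It expected the bond to the unsubstituted carbon C4 to be the shorter of the two, and it expected the bond to the ester-bearing C3 to be the longer. The forecaster guessed an early transition state.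

On to the calculation, geometry before energy. The reacting atoms form a ring of six at the exo saddle point, with the four-carbon chain s-cis, and the path runs in one stage. The optimised saddle point has C5-C3 measuring 2.47 Å at the transition state. For this bond, the forecast of 2.42 Å for C5-C3 came out 0.05 Å too short, which counts as a hit. For reference, the same contact ends as C5-C3 measuring 1.56 Å at the product end of the path. The other new bond appears with C9-C4 measuring 2.10 Å at the transition state. The forecast of 2.22 Å for C9-C4 came out 0.12 Å too long, which counts as a hit. It finishes as C9-C4 measuring 1.54 Å at the product end of the path.

Next question: how far along are the bonds at that geometry? A convention is needed here: the bond orders are of Wiberg's kind, in the IAO basis and the charges are IAO charges, at B3LYP-D3(BJ)/def2-SVP. In those terms C5-C3 has covered 26% of the way to its product bond order at the transition state, and C9-C4 has covered 43% of the way to its product bond order. The calculation also assigns a synchronicity of 0.76 at the transition state. The bonds of the old pi systems are worth writing down too: the saddle point shows a C5-C2 bond order of 1.59 at the transition state, a C8-C9 bond order of 1.46 and a C3-C4 bond order of 1.48. The bond that becomes the ring double bond carries a C2-C8 bond order of 1.32. Averaged, the two forming bonds have made 35% of their change in bond order on average. As to where the saddle point lies on the path, the blind forecast that the transition state would be early holds: the saddle point is early.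

Charge flow between the fragments, one line: partner A has given up 0.07 e of charge at the transition state, and partner B has taken up 0.07 e of charge at the transition state.

Now the energies, with their convention stated once: barriers are counted from the separated molecules; unless something else is named they are given in free energy (harmonic, 1 M), in the gas phase, at ωB97M-V/def2-TZVP//B3LYP-D3(BJ)/def2-SVP. The split of the electronic barrier is a separate entry for my notes: the 17.6 kcal/mol of electronic energy to distort partner A, the 8.5 kcal/mol of electronic energy to distort partner B and the electronic interaction energy of -16.4 kcal/mol between them add up to the barrier of 9.7 kcal/mol in electronic energy above the separated molecules at B3LYP-D3(BJ)/def2-SVP in the gas phase. Between the two distortion terms, the electronic distortion energy of partner B at B3LYP-D3(BJ)/def2-SVP in the gas phase, 8.5 kcal/mol, is smaller than that of partner A, 17.6 kcal/mol. For the whole reaction, the computed result is a reaction energy in free energy (harmonic, 1 M) between the separate, relaxed molecules of the two sides at ωB97M-V/def2-TZVP//B3LYP-D3(BJ)/def2-SVP in the gas phase that comes to -31.3 kcal/mol. The number that was actually asked for is a barrier of 29.1 kcal/mol in free energy (harmonic, 1 M) above the separated molecules at ωB97M-V/def2-TZVP//B3LYP-D3(BJ)/def2-SVP in the gas phase. Against that value, the blind forecast of 27.0 kcal/mol for the barrier in free energy (harmonic, 1 M) above the separated molecules at ωB97M-V/def2-TZVP//B3LYP-D3(BJ)/def2-SVP in the gas phase came out 2.1 kcal/mol too low.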